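`C[C:8](=O)[O:4]/[CH:2]=[N:7]/c1ccco1`

Bonds to track: N7-C8 and O4-C8, in `C[C:8](=O)[O:4]/[CH:2]=[N:7]/c1ccco1>>C[C:8](=O)[N:7](c1ccco1)[CH:2]=[O:4]`. As drawn, from left to right, this step is a Mumm rearrangement.

Left side, `C[C:8](=O)[O:4]/[CH:2]=[N:7]/c1ccco1`. C8 is the carbonyl carbon of an acetyl group: it carries a methyl group and a doubly bonded oxygen, and its third partner is O4. O4 links C8 to C2, a carbon that bears one hydrogen and is double-bonded to N7. N7 has two neighbours here, C2 and a furan ring, a five-membered ring with one oxygen; N7 sits on the ring carbon next to that ring oxygen.

Right side, `C[C:8](=O)[N:7]([CH:2]=[O:4])c1ccco1`. This is an imide: N7 carries three carbon partners, namely the acetyl carbon C8, the formyl carbon C2 and the furan ring carbon. N7-C8 forms as the new bond. O4-C8 breaks, and C8 passes from O4 to N7. C2-O4 rises to a double bond. C2-N7 drops to a single bond. O4 has C2 as its one partner on this side, and N7 bears no hydrogen.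

The geometries come from B3LYP-D3(BJ)/def2-SVP and stay the same at both levels; electronic energies in the gas phase are used throughout; a reaction energy is the difference between the reactant and the product, each at its lowest located minimum. From B3LYP/def2-SVP to B3LYP-D3(BJ)/def2-SVP this step's reaction energy goes from -9.2 kcal/mol to -11.6 kcal/mol: a shift of -2.4 kcal/mol. Within the class, over 147 counted steps, the shift has its median at -2.5 kcal/mol; -3.3 kcal/mol to -1.1 kcal/mol holds eight of ten; this step is among those counted and lies inside that span. On a further step of the class, its reaction energy at B3LYP/def2-SVP less 2.5 kcal/mol stands for the one at B3LYP-D3(BJ)/def2-SVP, usually to within 1.4 kcal/mol, as far as that span reaches from the median; what the margin covers is the shift's spread among the counted steps, not the error of either level. Worked on this step, -9.2 kcal/mol less 2.5 kcal/mol makes -11.7 kcal/mol; the calculation at B3LYP-D3(BJ)/def2-SVP has -11.6 kcal/mol; the two values lie 0.1 kcal/mol apart, inside the margin.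

How often such an estimate holds was counted on some computed cases of the class; for further cases it may hold less often.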